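Take this step, `C/[N:5]=[C:3](C)/[CH:4]=[C:2](/C1OCCO1)[CH3:9]>>C[NH:5]/[C:3](C)=[CH:4]\[C:2](C1OCCO1)=[CH2:9]`, and ask what has to be made and broken: H9-N5 forms and H9-C9 breaks. As drawn, from left to right, this step is a [1,5] sigmatropic shift of hydrogen from a methyl group, cis to the imine carbon and facing the lone pair of nitrogen, to the nitrogen of a 1-azadiene, giving a dienamine.

Now read the structures with me. C9 is the methyl carbon on C2, and C2 also carries a five-membered ring with two oxygens. What happens along the chain between C9 and N5? C9-C2 rises to a double bond. C4-C3 rises to a double bond as well. C2-C4 drops to a single bond, and C3-N5 drops to a single bond.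

The saddle point and the minima on both sides were optimised at B3LYP-D3(BJ)/def2-SVP, and every other level you meet here is a single-point energy on those structures. That leaves two open questions. How high is the barrier at each level? And what does the reaction energy come to at each?

Before any number, here is the convention: what follows is electronic energy at B3LYP-D3(BJ)/def2-SVP in the gas phase, with each barrier counted from the reactant at its lowest located minimum, wherever nothing else is named. Start with the structures as they stand, where the calculation gives a barrier that comes to 23.9 kcal/mol above the reactant at its lowest located minimum, in electronic energy at B3LYP-D3(BJ)/def2-SVP in the gas phase. Turn to a second basis set and you get a barrier that comes to 27.6 kcal/mol above the reactant at its lowest located minimum, in electronic energy at B3LYP-D3(BJ)/6-31G(d)//B3LYP-D3(BJ)/def2-SVP in the gas phase. A third basis set brings a barrier that comes to 25.7 kcal/mol above the reactant at its lowest located minimum, in electronic energy at B3LYP-D3(BJ)/def2-TZVP//B3LYP-D3(BJ)/def2-SVP in the gas phase.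

What about the two ends of the path? Back at the starting basis set, you have a reaction energy of -0.6 kcal/mol between the reactant and the product, each at its lowest located minimum, in electronic energy at B3LYP-D3(BJ)/def2-SVP in the gas phase. The second basis set brings a reaction energy of 3.8 kcal/mol between the reactant and the product, each at its lowest located minimum, in electronic energy at B3LYP-D3(BJ)/6-31G(d)//B3LYP-D3(BJ)/def2-SVP in the gas phase. The third gives a reaction energy of 0.8 kcal/mol between the reactant and the product, each at its lowest located minimum, in electronic energy at B3LYP-D3(BJ)/def2-TZVP//B3LYP-D3(BJ)/def2-SVP in the gas phase.

Now put each single-point barrier beside the reference, in the same order of basis sets. How far apart do they stand? With B3LYP-D3(BJ)/def2-SVP as the reference, B3LYP-D3(BJ)/6-31G(d)//B3LYP-D3(BJ)/def2-SVP gives a barrier, counted from the reactant at its lowest located minimum, that is 3.7 kcal/mol higher, in electronic energy in the gas phase. And the remaining one? With B3LYP-D3(BJ)/def2-SVP as the reference, B3LYP-D3(BJ)/def2-TZVP//B3LYP-D3(BJ)/def2-SVP gives a barrier, counted from the reactant at its lowest located minimum, that is 1.8 kcal/mol higher, in electronic energy in the gas phase.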